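I start with the step as drawn: `COCc1ccc[c:1]([O:9]/[C:7](C(F)(F)F)=[N:8]/C)c1>>COCc1ccc[c:1]([N:8](C)[C:7](C(F)(F)F)=[O:9])c1`. The forecaster thought that N8 would attack the ring carbon C1 while the aryl group left O9. It pictured the ring carbon passing through a geometry close to tetrahedral.

Now I read the drawing for myself. On the left, C1 is a ring carbon bonded to O9. O9 is bonded to C7. C7 carries the trifluoromethyl group and a double bond to N8. N8 carries a methyl group. The methoxymethyl group stands meta to C1. On the right, N8 is bonded to C1, to the methyl group and to C7, and C7 carries a double bond to O9.

The step drawn here, read from left to right, is a Chapman rearrangement.

I fix the changes. C1-N8 forms. C1-O9 breaks. O9-C7 rises to a double bond. C7-N8 drops to a single bond.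

What would this cost? The forecaster reasoned that the trifluoromethyl group would make N8 a poorer nucleophile. It expected that group to help the leaving oxygen as well, so the net effect on the barrier should be slight. The forecaster judged that the methoxymethyl group would be a spectator in its meta position. The forecaster reasoned that the ring would be a poor partner for the attack with no strong acceptor ortho or para to C1. It argued that N8 and O9 would be forced into a cyclic arrangement through the single carbon C7, and that this would add to the cost.

What about the two partial bonds? The forecaster expected them to be of similar length. It reasoned that C1-N8 would be slightly longer than C1-O9 because nitrogen would be the larger atom and the leaving oxygen would already be pulled toward its carbonyl form. The forecaster reasoned that the step would be nearly synchronous, so it judged that the transition state would be central.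

That is everything from the structures alone. I turn to the calculation, and I settle the convention for energies: unless something else is named, barriers are counted from the reactant at its lowest located minimum and given in electronic energy, in the gas phase, at ωB97M-V/def2-TZVP//B3LYP-D3(BJ)/def2-SVP.

The height comes first. The calculation gives a 45.3 kcal/mol barrier above the reactant at its lowest located minimum, in electronic energy at ωB97M-V/def2-TZVP//B3LYP-D3(BJ)/def2-SVP in the gas phase. The blind forecast of 41.0 kcal/mol for the barrier in electronic energy above the reactant at its lowest located minimum at ωB97M-V/def2-TZVP//B3LYP-D3(BJ)/def2-SVP in the gas phase came out 4.3 kcal/mol too low.

Where does the path end? The computed step closes with a reaction energy of -19.5 kcal/mol between the reactant and the product, each at its lowest located minimum, in electronic energy at ωB97M-V/def2-TZVP//B3LYP-D3(BJ)/def2-SVP in the gas phase. The path has a single stage.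

I go to the geometry now, taking the departing bond as my opening question. The path starts with C1-O9 measuring 1.39 Å at the reactant end of the path, and the saddle point has C1-O9 measuring 1.81 Å at the transition state. The forecast of 1.92 Å for C1-O9 came out 0.11 Å too long, which counts as a hit.

The bond to nitrogen is my next question. The saddle point has C1-N8 measuring 1.93 Å. The forecast of 1.96 Å for C1-N8 came out 0.03 Å too long, which counts as a hit. The path closes with C1-N8 measuring 1.44 Å at the product end of the path.

Lengths alone leave the electrons unread, so I fix my terms: by bond order is meant the Wiberg bond order in the IAO basis, by charge the IAO charge, at B3LYP-D3(BJ)/def2-SVP.

I take the oxygen atom. The path opens with O9 with a charge of -0.30 e at the reactant end of the path, and the saddle point has O9 with a charge of -0.39 e at the transition state. I take the nitrogen atom the same way. The path opens with N8 with a charge of -0.30 e at the reactant end of the path, and the saddle point has N8 with a charge of -0.24 e at the transition state. The ring carbon is my third atom. The path opens with C1 with a charge of 0.20 e at the reactant end of the path, and the saddle point has C1 with a charge of 0.23 e at the transition state.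

Now the bonds at the saddle point. The two bonds at the ring carbon show a bond order of 0.45 for C1-N8 and a bond order of 0.49 for C1-O9. The two bonds at C7 show a bond order of 1.32 for O9-C7 and a bond order of 1.58 for C7-N8.

How far have the bonds come? C1-N8 stands at 46% of its change in bond order, and C1-O9 stands at 49% of its change in bond order. The two forming and breaking bonds have made 47% of their change in bond order on average. C1-O9 and C1-N8 are about equally far along at the transition state. The computed structure has a synchronicity of 0.97 at the transition state. The blind forecast that the transition state would be central holds: the saddle point is central.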